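How far does the barrier of this step depend on the way it is calculated, and what do I allow for on the next step of its kind?

Let us begin with the structures as drawn: `C[c:9]1c(=O)o[cH:6][cH:8][cH:4]1.CS[C:5]#[CH:2]>>CS[C:5]1=[CH:2][C@@H:6]2OC(=O)[C@@:9]1(C)[CH:4]=[CH:8]2`. The step drawn here, read from left to right, is a Diels-Alder reaction of a 2-pyrone with an alkyne.

Look at the reacting atoms of the pyrone and at what sits on them or next to them. C9 carries the methyl group and is bonded to the carbonyl carbon of the ring. C6, at the other end of the four-carbon stretch C9, C4, C8, C6, carries a hydrogen and is bonded to the ring oxygen. Between these two ends stand C4 and C8, each with one hydrogen. In the alkyne, C5 carries the methylthio group, attached through sulfur, and C2 is the terminal carbon with its one hydrogen.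

Now the bonds. Written with alternating bonds, the pyrone has its double bonds at C9-C4 and C8-C6 and a single bond at C4-C8. Two bonds form: C9-C5 joins the methyl-bearing carbon to the sulfur-bearing carbon, and C6-C2 joins the ring carbon next to oxygen to the terminal carbon of the alkyne. C9-C4 drops to a single bond, C8-C6 drops to a single bond, and C4-C8 rises to a double bond. C5-C2, a triple bond in the alkyne, is a double bond in the product.

New in the product is a bicyclic skeleton: C9 and C6 are bridgeheads, linked by three bridges of two atoms each, namely C5-C2, C4-C8, and the ring oxygen with the carbonyl carbon.

Gas phase, electronic energies, barriers from the separated molecules; the geometries come from B3LYP-D3(BJ)/def2-SVP. The barrier of this step: 23.3 kcal/mol at M06-2X/def2-TZVP; 23.1 kcal/mol at ωB97M-V/def2-TZVP; the move, -0.2 kcal/mol. Eight of ten of the 163 steps of its class computed alike show a move between -1.0 kcal/mol and -0.1 kcal/mol, with a median of -0.5 kcal/mol: this step lies inside that span. Between M06-2X/def2-TZVP and ωB97M-V/def2-TZVP the class's median move is small, -0.5 kcal/mol: on a next step of this class computed alike it is the allowance that counts: 0.5 kcal/mol around the barrier at M06-2X/def2-TZVP with the median added, as in eight of ten or more of these steps. For this step the sum is 22.8 kcal/mol and the barrier at ωB97M-V/def2-TZVP 23.1 kcal/mol: 0.3 kcal/mol apart, within the allowance; taken as it is, the barrier at M06-2X/def2-TZVP misses that at ωB97M-V/def2-TZVP by 0.2 kcal/mol; this step is itself among the 163 steps counted.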